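For the step `C[CH:3]=[C:2]=O.Fc1cc(F)cc([CH:8]=[O:5])c1>>C[C@H:3]1[C:2](=O)[O:5][C@@H:8]1c1cc(F)cc(F)c1`, where does the transition state lie on the path, how high is the barrier, and do the two new bonds change together or one after the other?

At the reactant end of the path stand the ketene `C[CH:3]=[C:2]=O` and the carbonyl compound `Fc1cc(F)cc([CH:8]=[O:5])c1`. In the ketene, C3 carries the methyl group and one hydrogen and is double-bonded to C2, and C2 is double-bonded to its own oxygen, which leaves C2 with two double bonds and no hydrogen. In the carbonyl compound, C8 carries one hydrogen and a benzene ring with two fluorine atoms, and C8 is double-bonded to O5. As drawn, from left to right, this step is a [2+2] cycloaddition of a ketene with a carbonyl compound to a beta-lactone.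

The product `C[C@H:3]1[C:2](=O)[O:5][C@@H:8]1c1cc(F)cc(F)c1` holds a four-membered ring. Its members are C3, C2, O5 and C8. The methyl group stays on C3, the fluorinated benzene ring stays on C8, and C2 keeps its outer oxygen as a carbonyl group outside the ring.

Reading the two sides against each other gives the list of changes. Two bonds form: C3-C8 forms between the two carbons that carry the substituents, and C2-O5 forms between the carbonyl carbon of the ketene and the oxygen of the carbonyl compound. C3-C2 drops to a single bond, and C8-O5 drops to a single bond. The carbon-oxygen double bond on the outer oxygen is drawn on both sides. Those changes leave the questions of the opening open, and the path answers them in turn.

In what follows, bond orders are Wiberg bond orders in the IAO basis and charges are IAO charges. Likewise, barriers are counted from the complex of the two partners; unless something else is named they are given in electronic energy, in the gas phase, at B3LYP-D3(BJ)/def2-SVP.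

On the climb, the two distances to read are those of the new bonds, each with its bond order. 26% into the stretch of the path in which the bonds change, the electronic energy at B3LYP-D3(BJ)/def2-SVP in the gas phase stands at 21.3 kcal/mol above the complex of the two partners; C3-C8 is 2.60 Å long (bond order 0.17), C2-O5 is 1.76 Å long (0.43).

Where does the transition state lie? The transition state comes at 32% of the stretch of the path in which the bonds change. Judged by how far the bond changes have come, the transition state is early. How high does it stand? The calculation gives a barrier in electronic energy above the complex of the two partners at B3LYP-D3(BJ)/def2-SVP in the gas phase that comes to 21.9 kcal/mol. Right beside it stands a barrier in electronic energy above the complex of the two partners at ωB97M-V/def2-TZVP//B3LYP-D3(BJ)/def2-SVP in the gas phase that comes to 26.8 kcal/mol. Which of the two new bonds has come further there? C2-O5 is further along than C3-C8 at the transition state.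

Past the saddle point, the same two distances are the ones to read. 75% into the stretch of the path in which the bonds change, the electronic energy at B3LYP-D3(BJ)/def2-SVP in the gas phase stands at 11.7 kcal/mol above the complex of the two partners; C3-C8 is 2.02 Å long (bond order 0.70), C2-O5 is 1.41 Å long (0.91). At 75% of that stretch the path is not yet at its end: the energy there lies 36.3 kcal/mol above the minimum at the product end of the path. The step has a reaction energy in electronic energy between the minima at the two ends of the path at B3LYP-D3(BJ)/def2-SVP in the gas phase that comes to -24.6 kcal/mol.

Does the change come in one stage or in several? Along the path the bonds change in one stage. And within it, do the two new bonds change together or one after the other? Along the path C2-O5 changes before C3-C8. Where does each bond reach half of its change? C2-O5 reaches half of its change at 30% of the stretch of the path in which the bonds change, and C3-C8 reaches half of its change at 55% of that stretch.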